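Exam question: follow the step `N#Cc1cccc(/[CH:4]=[CH:7]/[CH2:3][O:9][C:6](C(Cl)(Cl)Cl)=[NH:1])c1>>N#Cc1cccc([C@@H:4]([CH:7]=[CH2:3])[NH:1][C:6](C(Cl)(Cl)Cl)=[O:9])c1` along its path, from the bonds that change to the position of the transition state and the height of the barrier.

The ring in which the bonds change has six atoms: N1, C6, O9, C3, C7 and C4. Read around it in the reactant, N1 is doubly bonded to C6, C6 is singly bonded to O9, O9 to C3 and C3 to C7, C7 is doubly bonded to C4, and N1 and C4 are not bonded to each other. The trichloromethyl group stands on C6 and the benzene ring with its cyano group stands on C4, both outside the ring of six; neither group is touched in the drawing. N1-C4 forms and O9-C3 breaks. The drawn product shows the rest: C6-O9 rises to a double bond, C3-C7 rises to a double bond, N1-C6 drops to a single bond and C7-C4 drops to a single bond. In the product as drawn, C4 holds four different groups, namely N1, C7, the benzene ring and a hydrogen, and it is a stereocentre. C3 ends up as the terminal carbon of a vinyl group. The step drawn here, read from left to right, is a [3,3]-sigmatropic rearrangement of an allylic imidate to an amide (the Overman type).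

Two conventions come next. For the energies in this answer, the level is B3LYP-D3(BJ)/def2-SVP in the gas phase and the energies are given in electronic energy, unless something else is named; a barrier is counted from the minimum at the reactant end of the path. For the bonds, the bond orders are of Wiberg's kind, in the IAO basis.

The path has a single stage. The atoms to watch along it are N1 and C4, then O9 and C3: at 25% of the stretch of the path in which the bonds change the electronic energy at B3LYP-D3(BJ)/def2-SVP in the gas phase is 23.5 kcal/mol above the minimum at the reactant end of the path, with N1-C4 at 2.35 Å (bond order 0.12), O9-C3 at 1.79 Å (0.60).

Where does the transition state lie? The transition state lies at 44% of the stretch of the path in which the bonds change.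

How far have the two bonds of the ring changed at that point? The two forming and breaking bonds have made 46% of their change in bond order at the transition state, on average: by that measure (under 40% early, over 60% late) it is central; where it lies on the way, in per cent of the stretch, is another measure.

How high is the barrier? In the calculation the step has a 27.1 kcal/mol barrier in electronic energy above the minimum at the reactant end of the path at B3LYP-D3(BJ)/def2-SVP in the gas phase. Beside it stands a 33.0 kcal/mol barrier in electronic energy above the minimum at the reactant end of the path at ωB97M-V/def2-TZVP//B3LYP-D3(BJ)/def2-SVP in the gas phase.

Turn again to N1 and C4, and to O9 and C3, on the far side of the transition state: at 77% of the stretch of the path in which the bonds change the electronic energy at B3LYP-D3(BJ)/def2-SVP in the gas phase is 16.9 kcal/mol above the minimum at the reactant end of the path, with N1-C4 at 1.82 Å (bond order 0.70), O9-C3 at 2.30 Å (0.09). At 77% of that stretch the path is not yet at its end: the energy there lies 29.6 kcal/mol above the minimum at the product end of the path. For the whole step the calculation finds a reaction energy of -12.7 kcal/mol in electronic energy between the minima at the two ends of the path at B3LYP-D3(BJ)/def2-SVP in the gas phase.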